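Where on its path does the saddle point of the step `[cH:5]1[cH:3][n:2][n:6][cH:9][n:4]1.C=CC(=O)[CH:7]=[CH2:11]>>C=CC(=O)[C@@H:7]1[C@@H:3]2[CH:5]=[N:4][C@@H:9]([N:6]=[N:2]2)[CH2:11]1` lie, and where does that place stand among the steps of its class?

Two bonds have to be made, C3-C7 and C9-C11, and no bond breaks outright; every other change is a change of bond order inside the two reacting molecules. The step drawn here, read from left to right, is a Diels-Alder reaction of an azine with an alkene.

The azine is `[cH:5]1[cH:3][n:2][n:6][cH:9][n:4]1`, a triazine: a six-membered ring that runs C5, C3, N2, N6, C9, N4 and back to C5, with a hydrogen on each of its three ring carbons. N2 and N6 are neighbours, and N4 stands alone between C5 and C9. The alkene is `C=CC(=O)[CH:7]=[CH2:11]`, divinyl ketone, in which two vinyl groups flank one carbonyl carbon. One of these vinyl groups reacts, the one labelled C7 and C11. C7 is its inner carbon and carries one hydrogen and the carbonyl group. C11 is its methylene end and carries two hydrogens.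

The reacting atoms of the ring are C3 and C9, which stand opposite each other. C3 has N2 and C5 as neighbours, and C9 has N6 and N4, which puts C9 between two nitrogens and C3 between a nitrogen and a carbon. C3 joins C7, the carbon with the carbonyl group, in a new bond. C9 joins C11, the methylene end, in a second new bond. C7-C11 drops to a single bond. N2-N6 rises to a double bond, and C5-N4 rises to a double bond. C3-N2, N6-C9, C5-C3 and C9-N4 each drop to a single bond.

The product is `C=CC(=O)[C@H:7]1[CH2:11][C@H:9]2[N:4]=[CH:5][C@@H:3]1[N:2]=[N:6]2`, a bicycle with C3 and C9 as its bridgeheads, each bearing one hydrogen. Three two-atom bridges link them: C5 and N4, N2 and N6, C7 and C11. C7 keeps the carbonyl group and stands next to the bridgehead C3, and the carbonyl group still carries the second vinyl group, which takes no part in the step.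

Energies are electronic, at B3LYP-D3(BJ)/def2-SVP in the gas phase, counted from the complex of the two partners; how far a bond has come means the share made of its change in Wiberg bond order between the path's two ends. The step has a barrier of 20.4 kcal/mol and a reaction energy of -7.8 kcal/mol. The saddle point has C3-C7 at 2.23 Å (bond order 0.34) and C9-C11 at 2.03 Å (bond order 0.45). The 210 steps of its class, computed alike, have a median of 42% for how far the two forming bonds have come at the saddle point, and eight of ten lie between 39% and 44%; here it is 42% on the mean: this step lies inside that span. Cut in two at their median reaction energy, -7.0 kcal/mol, these steps part so: the more downhill half has its saddle points at a median of 41%, the other half at 43%: in this class the bonds have come less far at the saddle points of the more downhill steps; this step is of the more downhill half. Its class beside two others computed alike, in the order of their median reaction energies; each gives that median and the median of how far the bonds have come at the saddle points: a diimide reduction of an alkene, 222 steps: -71.4 kcal/mol, 21%; a hetero-Diels-Alder reaction of a heterodiene with an alkene, 165 steps: -29.0 kcal/mol, 35%; this step's class, 210 steps: -7.0 kcal/mol, 42%. For steps of this kind the more reliable ωB97M-V/def2-TZVP puts the reaction energy about 6 kcal/mol lower than B3LYP-D3(BJ)/def2-SVP does, which would make it about -14 kcal/mol for this step. At ωB97M-V/def2-TZVP the median reaction energy for this step's class would be about -13 kcal/mol in place of -7.0 kcal/mol.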